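Two bonds have to be made in `O=C1CC[N+:2](=[CH2:1])[N-:6]1.C1CC1[CH:3]=[CH2:4]>>O=C1CC[N:2]2[CH2:1][CH2:4][C@H:3](C3CC3)[N:6]12`: C1-C4 and N6-C3. As drawn, no bond breaks outright, but C1-N2 drops to a single bond and C4-C3 drops to a single bond. As drawn, from left to right, this step is a 1,3-dipolar cycloaddition of an azomethine imine to an alkene.

Look at what goes in. The left-hand molecule is a five-membered ring with a plus charge on N2 and a minus charge on N6, the carbonyl carbon is bonded to N6, and C1 is a methylene end on N2. The other molecule carries a cyclopropyl group on C3, and C4 is its methylene end. C1 joins C4 and N6 joins C3, so a new five-membered ring closes, and the product has two five-membered rings sharing both nitrogens.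

The saddle point has the endo shape, and it and the minima on both sides were optimised at B3LYP-D3(BJ)/def2-SVP. A chemist planning this step has two plain questions. How high is the barrier? And how far does that number differ from level to level on the same structures?

The setting, unless another is named: electronic energy, B3LYP-D3(BJ)/def2-SVP, the gas phase, with a barrier measured from the separated molecules. The step starts with a barrier of 2.1 kcal/mol in electronic energy above the separated molecules at B3LYP-D3(BJ)/def2-SVP in the gas phase. The balance of the whole step comes to a reaction energy of -45.5 kcal/mol in electronic energy between the separate, relaxed molecules of the two sides at B3LYP-D3(BJ)/def2-SVP in the gas phase.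

Now the single points on those structures, beginning with the Minnesota-type level. The calculation there arrives at a barrier of 3.8 kcal/mol in electronic energy above the separated molecules at M06-2X/6-31G(d)//B3LYP-D3(BJ)/def2-SVP in the gas phase. From B3LYP-D3(BJ)/def2-SVP to M06-2X/6-31G(d)//B3LYP-D3(BJ)/def2-SVP the barrier, counted from the separated molecules, rises by 1.7 kcal/mol; both barriers are in electronic energy in the gas phase. The balance of the step reads as a reaction energy of -51.2 kcal/mol in electronic energy between the separate, relaxed molecules of the two sides at M06-2X/6-31G(d)//B3LYP-D3(BJ)/def2-SVP in the gas phase in that case.

The remaining single point is the range-separated one, and the step there carries a barrier of 4.0 kcal/mol in electronic energy above the separated molecules at ωB97X-D/def2-SVP//B3LYP-D3(BJ)/def2-SVP in the gas phase. From B3LYP-D3(BJ)/def2-SVP to ωB97X-D/def2-SVP//B3LYP-D3(BJ)/def2-SVP the barrier, counted from the separated molecules, rises by 1.9 kcal/mol; both barriers are in electronic energy in the gas phase. For the balance of the step, the entry is a reaction energy of -54.6 kcal/mol in electronic energy between the separate, relaxed molecules of the two sides at ωB97X-D/def2-SVP//B3LYP-D3(BJ)/def2-SVP in the gas phase. Outside that comparison, ωB97M-V/def2-TZVP, which benchmarks usually find more accurate, gives this step a barrier of 7.7 kcal/mol and a reaction energy of -47.5 kcal/mol on the same geometries.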